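`O=[C:4]=[CH:7]Cl.COC(C[CH:8]=[O:9])OC`

Two new bonds have to be made, C7-C8 and C4-O9, and the labelled drawing carries both ends of each: `O=[C:4]=[CH:7]Cl.COC(C[CH:8]=[O:9])OC>>COC(C[C@@H:8]1[C@H:7](Cl)[C:4](=O)[O:9]1)OC`. The step drawn here, read from left to right, is a [2+2] cycloaddition of a ketene with a carbonyl compound to a beta-lactone. The left side holds two molecules. One is chloroketene, `O=[C:4]=[CH:7]Cl`: C4 carries the ketene oxygen and a double bond to C7, and C7 carries one hydrogen and the chlorine. The other is an aldehyde, `COC(C[CH:8]=[O:9])OC`: C8 carries one hydrogen, a double bond to O9 and a methylene group. That methylene group leads on to a carbon with one hydrogen and two methoxy groups, a dimethyl acetal at the far end of the chain. The right side holds one molecule, `COC(C[C@@H:8]1[C@H:7](Cl)[C:4](=O)[O:9]1)OC`. It has a four-membered ring with one oxygen among its ring atoms. On the way there, the double bonds are gone: C7-C4 drops to a single bond, and C8-O9 drops to a single bond too. C4 is now the lactone carbonyl carbon, with O9 as its ring oxygen. C7 and C8 are both stereocentres in the drawn product, the chlorine standing on C7 and the acetal chain on C8.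

The comparison is of electronic energies in the gas phase; a reaction energy is the difference between the separate, relaxed molecules of the two sides; one set of geometries, optimised at B3LYP-D3(BJ)/def2-SVP, serves both levels. For this step the calculation gives a reaction energy of -37.1 kcal/mol at M06-2X/def2-TZVP and of -38.6 kcal/mol at ωB97M-V/def2-TZVP; that is a shift of -1.5 kcal/mol. Over 383 counted steps of this class, shifts run from -2.2 kcal/mol to -1.2 kcal/mol in eight cases of ten, with a median of -1.7 kcal/mol; this step is among those counted and lies inside that span. Given a further step of the class, its reaction energy at M06-2X/def2-TZVP less 1.7 kcal/mol stands for the one at ωB97M-V/def2-TZVP; 0.5 kcal/mol is the margin, as far as that span reaches from the median; that margin is on the change of level alone. Worked on this step, -37.1 kcal/mol less 1.7 kcal/mol makes -38.8 kcal/mol; the calculation at ωB97M-V/def2-TZVP has -38.6 kcal/mol, a gap of 0.2 kcal/mol, inside the margin.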